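Look at the bonds that have to be made and broken in `CC(C)/[CH:2]=[S+:4]/[O-:5].O=[N+]([O-])c1cccc([C:1]#[CH:3])c1>>CC(C)[C@H:2]1[S:4][O:5][C:1](c2cccc([N+](=O)[O-])c2)=[CH:3]1`: C2-C3 forms, O5-C1 forms, C2-S4 drops to a single bond and C3-C1 drops to a double bond. Is any link cut outright? No, the drawn structures keep every link within each partner, and the step adds two new ones.

Start with the partner on the left and read it atom by atom. C2 carries one hydrogen and an isopropyl group, and it is double-bonded to S4. S4 carries a formal plus charge and a single bond to O5, which carries a formal minus charge. So you have a chain of three atoms, C2, S4 and O5, with C2 and O5 as its two ends. Chemists call such a partner a sulfine. The partner on the right is a terminal alkyne: C3 carries one hydrogen, C1 carries a phenyl ring, and that ring has a nitro group meta to C1.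

What has to happen to join them? The two ends of the chain have to reach the two carbons of the triple bond. Which end meets which carbon? The product tells you: C2 is bonded to C3, the carbon with the hydrogen, and O5 is bonded to C1, the carbon with the phenyl ring.

Now count the ring in the product as drawn: C2, S4, O5, C1 and C3, five atoms in all. The formal charges on S4 and O5 are gone, C1 and C3 share a double bond inside the ring, and C2 is a stereocentre, drawn with a defined configuration. No bond of the isopropyl group, the phenyl ring or the nitro group changes.

Both new bonds belong to the same step, and at the saddle point the reacting atoms form a ring of five atoms. How high is that saddle point?

Energies are electronic, at B3LYP-D3(BJ)/def2-SVP; the barrier is counted from the complex of the two partners; each number in a solvent rests on single points at the gas-phase geometries and is set against the gas phase; 0.5 kcal/mol or less counts as about the same. For this step the calculation finds a barrier of 19.9 kcal/mol in the gas phase. The conductor-like model leaves the barrier unchanged to the tenth of a kcal/mol in acetonitrile and leaves it unchanged to the tenth of a kcal/mol in toluene: both count as about the same as in the gas phase. SMD lowers the barrier by 0.7 kcal/mol in acetonitrile and lowers it by 1.1 kcal/mol in toluene. Between the conductor-like model and SMD the barrier differs most for toluene: by 1.1 kcal/mol, SMD's being the lower. By charge is meant the IAO charge. The labelled atoms are C2, S4 and O5 of the chain and C1 and C3 of the triple bond: at them C2-C3 and O5-C1 form, C2-S4 drops to a single bond and C3-C1 drops to a double bond. The labelled atoms bear 0.30 e less charge, whatever its sign, at the transition state than at the reactant end of the path. In every 100 steps computed alike whose labelled atoms bear over 0.10 e less charge, signs aside, at the transition state, acetonitrile in the conductor-like model lowers the barrier in 31, raises it in 34 and leaves it about the same in 35: this step belongs to the 35 with about the same barrier; in SMD acetonitrile lowers this step's barrier. On the same geometries the more reliable ωB97M-V/def2-TZVP gives this step a gas-phase barrier of 27.0 kcal/mol.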